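`CCOC(=O)/[CH:10]=[CH:3]/C.FC(F)(F)[C:8](=[O:6])[O:5][OH:7]>>CCOC(=O)[C@@H:10]1[C@@H:3](C)[O:7]1.FC(F)(F)[C:8]([OH:6])=[O:5]`

`CCOC(=O)/[CH:10]=[CH:3]/C.C[C:8](=[O:6])[O:5][OH:7]>>CCOC(=O)[C@H:10]1[C@H:3](C)[O:7]1.C[C:8]([OH:6])=[O:5]`

The two reactions shown share their class: either one, taken from left to right as drawn, is an epoxidation of an alkene by a peracid (the Prilezhaev reaction).

Both members start from one and the same alkene, `C/[CH:3]=[CH:10]/C(=O)OCC`, an ethyl ester with the double bond C3-C10, a methyl group on C3 and the ester carbonyl group on C10. Beside it, the left-hand side of the trifluoromethyl member holds the peracid `[O:6]=[C:8]([O:5][OH:7])C(F)(F)F`, and that of the methyl member holds the peracid `C[C:8](=[O:6])[O:5][OH:7]`. In each peracid the carbonyl carbon C8 carries the doubly bonded O6 and the singly bonded O5, and O5 is bonded to O7, which bears H7. The right-hand side of the trifluoromethyl member holds the epoxide `CCOC(=O)[C@H:10]1[O:7][C@@H:3]1C` and the carboxylic acid `[O:5]=[C:8]([OH:6])C(F)(F)F`; that of the methyl member holds the epoxide `CCOC(=O)[C@@H:10]1[O:7][C@H:3]1C` and the carboxylic acid `C[C:8](=[O:5])[OH:6]`. These epoxides are mirror images, but the hand drawn is arbitrary: each reaction gives both enantiomers. In both reactions C3-O7, C10-O7 and H7-O6 are new bonds on the right-hand side, and O7-H7 and O7-O5 are gone. C3-C10 drops to a single bond, O5-C8 rises to a double bond, and C8-O6 drops to a single bond. The one group that is changed is the group on C8: a trifluoromethyl group in the trifluoromethyl member, a methyl group in the methyl member. On each side it stands directly on C8, in the peracid on the left and in the acid on the right. C8 is itself an atom whose bonds change; C3 and C10 belong to the other molecule on each side.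

Reaction energies are ranked with their signs, the more negative being the lower, and not ranked at 1.0 kcal/mol or less apart; the four numbers rest on the structures optimised at B3LYP-D3(BJ)/def2-SVP; the four reaction energies are electronic energies, computed for the gas phase; both reaction energies are defined alike: the difference between the separate, relaxed molecules of the two sides, with the left-hand side subtracted. The trifluoromethyl member has a reaction energy of -48.2 kcal/mol at B3LYP-D3(BJ)/def2-SVP, the methyl member one of -44.6 kcal/mol, so that the trifluoromethyl member lies 3.6 kcal/mol lower. Taken at ωB97M-V/def2-TZVP, the reaction energy is -50.5 kcal/mol in the trifluoromethyl member's case and -47.1 kcal/mol in the methyl member's; the difference comes to 3.4 kcal/mol, and the lower value belongs to the trifluoromethyl member. The difference, the methyl member's reaction energy less the trifluoromethyl member's, is what a formal exchange would cost or give: the methyl member's reaction forwards together with the trifluoromethyl member's backwards. From B3LYP-D3(BJ)/def2-SVP to ωB97M-V/def2-TZVP, -2.3 kcal/mol is the shift of the trifluoromethyl member's reaction energy and -2.5 kcal/mol that of the methyl member's: the difference goes from +3.6 kcal/mol to +3.4 kcal/mol, a change of 0.2 kcal/mol. From 412 reactions of this class 570 pairs were formed and counted: a pair's difference changes by a median of 0.2 kcal/mol, against 1.8 kcal/mol for a reaction energy alone, both as sizes; in eight pairs out of ten the change is 0.5 kcal/mol or less; of 314 pairs with a lower member at B3LYP-D3(BJ)/def2-SVP, that member is still the lower at ωB97M-V/def2-TZVP in 289, the other one in none, and the call is too close in 25; that count includes this pair. If the pair is a new one of this class, the difference at B3LYP-D3(BJ)/def2-SVP is kept as the estimate at ωB97M-V/def2-TZVP, with 0.5 kcal/mol either way covering eight cases out of ten; in 289 of the 314 ranked pairs the lower member stays the same; for a single reaction energy the median shift is 1.8 kcal/mol, two times the difference's 0.2 kcal/mol or more; agreement between the two settings is counted; the accuracy of either level is a separate matter. Carried over unchanged, this pair's difference would be off by 0.2 kcal/mol, within the 0.5 kcal/mol allowed; the trifluoromethyl member stays the lower member, at B3LYP-D3(BJ)/def2-SVP and at ωB97M-V/def2-TZVP.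

How often such an estimate holds was counted on some computed cases of the class; for further cases it may hold less often.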